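What barrier do two kinds of calculation give for the step below, where does that step stand among its class, and what is to be allowed for on a next step of that class?

In the azimine `CC(=O)[N-:6]/[N+:1](C)=[N:7]/C`, the terminal nitrogen N6 bears an acetyl group and a formal negative charge. The central nitrogen N1 bears a methyl group and a formal positive charge, and it is drawn with a double bond to the other terminal nitrogen, N7, which bears a methyl group of its own. The two formal charges sit on neighbouring nitrogens, and the molecule is neutral overall. In the alkene `CO[C:4](C)=[CH2:8]`, C4 bears a methoxy group and a methyl group, and C8, the other carbon of the double bond, is a methylene end with two hydrogens. The step as drawn is `CC(=O)[N-:6]/[N+:1](C)=[N:7]/C.CO[C:4](C)=[CH2:8]>>CO[C@:4]1(C)[N:7](C)[N:1](C)[N:6](C(C)=O)[CH2:8]1`. The step drawn here, read from left to right, is a 1,3-dipolar cycloaddition of an azimine to an alkene.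

The azimine brings the three nitrogens N6, N1 and N7 to the reaction, and the alkene brings the two carbons C4 and C8. Two bonds form. N7-C4 forms between the methyl-bearing terminal nitrogen and the carbon with the methoxy group, and N6-C8 forms between the acetyl-bearing nitrogen and the methylene end. N7-N1 drops to a single bond, and C4-C8 drops to a single bond. The transition state of this step has the endo shape. Endo and exo go by the alkene's methyl group here, and not by its ether group. New in the product `CO[C@:4]1(C)[N:7](C)[N:1](C)[N:6](C(C)=O)[CH2:8]1` is a five-membered ring of three nitrogens and two carbons, in which all three nitrogens are neutral. C4 now bears the methoxy group, the methyl group, N7 and C8, and it is a stereocentre as drawn, while C8 is a ring methylene bonded to N6.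

Gas phase, electronic energies, barriers from the separated molecules; the geometries come from B3LYP-D3(BJ)/def2-SVP. 18.7 kcal/mol at M06-2X/def2-TZVP, 18.3 kcal/mol at ωB97M-V/def2-TZVP: this step's barrier moves by -0.4 kcal/mol between the two. That move has a median of -0.6 kcal/mol in its class (154 steps computed alike) and runs from -1.4 kcal/mol to +0.2 kcal/mol in eight of ten: this step lies inside that span. The barrier at M06-2X/def2-TZVP with the class's median added came within 0.8 kcal/mol of the barrier at ωB97M-V/def2-TZVP in eight of ten or more of these steps: allow for as much on a next step of the class. For this step the sum is 18.1 kcal/mol and the barrier at ωB97M-V/def2-TZVP 18.3 kcal/mol: 0.2 kcal/mol apart, within the allowance.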